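In `C[N+:4](=[CH2:6])[CH2-:3].Clc1ccc([C:1]#[CH:8])cc1>>C[N:4]1[CH2:6][CH:8]=[C:1](c2ccc(Cl)cc2)[CH2:3]1`, C6-C8 and C3-C1 are the new bonds to make, C6-N4 drops to a single bond, and the triple bond C8-C1 becomes a double bond. As drawn, from left to right, this step is a 1,3-dipolar cycloaddition of an azomethine ylide to an alkyne. The ylide is a chain of three heavy atoms with a methyl group on its central nitrogen: N4 bears the formal positive charge and is double-bonded to C6, while its single bond leads to C3, which bears the formal negative charge. C6 and C3 each carry two hydrogens. The alkyne is a terminal one: C8 carries one hydrogen, and C1 carries a benzene ring with a chlorine para to the point of attachment. The product is a neutral five-membered ring of four carbons and one nitrogen, with the methyl group on N4 and both formal charges gone. In this ring the hydrogen-bearing alkyne carbon C8 is attached to C6, and the aryl-bearing carbon C1 is attached to C3. On the product side, C1 holds the chlorophenyl group and no hydrogen, and C6 and C3 flank N4 as the two methylene carbons of the ring. The geometries come from B3LYP-D3(BJ)/def2-SVP and stay the same at both levels; all energies are electronic energies in the gas phase; reaction energies are differences between the separate, relaxed molecules of the two sides. The reaction energy of this step is -83.2 kcal/mol at M06-2X/def2-TZVP, -87.6 kcal/mol at ωB97M-V/def2-TZVP: the reaction energy shifts by -4.4 kcal/mol. For this class (482 counted steps), the median shift is -5.5 kcal/mol and eight of ten fall between -6.7 kcal/mol and -4.3 kcal/mol; among those counted, this step lies inside that span. For a further step in this class, the reaction energy at ωB97M-V/def2-TZVP is estimated as the one at M06-2X/def2-TZVP less 5.5 kcal/mol; the margin is 1.2 kcal/mol (how far the span above reaches from its median); the margin tells how well the one level can stand in for the other in this class, not how accurate either is. On this step: -83.2 kcal/mol less 5.5 kcal/mol gives -88.7 kcal/mol, where ωB97M-V/def2-TZVP gives -87.6 kcal/mol, 1.1 kcal/mol away, inside the margin.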